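This case begins with what a forecaster could see before any calculation: the structures, the bonds that change between them and what was asked. What stayed hidden was every number of the calculation, from energies to distances. The step as drawn is `[CH2:1]=[O+:4][O-:9].CO/[CH:6]=[CH:7]/C=O>>CO[C@H:6]1[CH2:1][O:4][O:9][C@@H:7]1C=O`. The step drawn here, read from left to right, is a 1,3-dipolar cycloaddition of a carbonyl oxide to an alkene. Partner A is `[CH2:1]=[O+:4][O-:9]`, which bears C1, O4 and O9, and partner B is `CO/[CH:6]=[CH:7]/C=O`, which bears C6 and C7.

In partner A, C1 is doubly bonded to O4, which carries the formal positive charge, and O9 is the terminal oxygen with the formal negative charge. Partner B has a methoxy group on C6 and a formyl group on C7, with the double bond C6-C7 between them. C1-C6 forms and O9-C7 forms, while C1-O4 drops to a single bond and C6-C7 drops to a single bond. The product as drawn holds a five-membered ring with two adjacent oxygen atoms.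

From the structures one would expect a polarized alkene. The forecaster reasoned that the methoxy group on C6 would donate electron density into the double bond and that the aldehyde on C7 would withdraw it. Such an alkene should make the two forming bonds unequal in length at the transition state. The forecaster pictured O9 as the nucleophilic end of the dipole and C1 as its electrophilic end. The forecaster thought that O9 should be drawn toward C7 next to the aldehyde, mistaking C7 for the electrophilic carbon, which in this alkene is C6. The forecaster concluded that O9-C7 would be the shorter of the two forming bonds and that C1-C6 would be the longer. The forecaster thought that a carbonyl oxide would be a reactive dipole of high energy, so the barrier should be low. The transition state should be early, with both forming bonds still long.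

The calculation now speaks to each of these items in turn. The path runs in one stage. The optimised structure has C1-C6 at 2.13 Å at the transition state; the forecast of 2.30 Å for C1-C6 came out 0.17 Å too long. Next comes O9-C7 at 2.32 Å. The forecast of 2.10 Å for O9-C7 came out 0.22 Å too short. For comparison, the path ends with C1-C6 at 1.55 Å at the product end of the path and O9-C7 at 1.41 Å.

The next question is how far the bonds have come, and here by bond order is meant the Wiberg bond order in the IAO basis, by charge the IAO charge, at B3LYP-D3(BJ)/def2-SVP. The forming bonds show a bond order of 0.36 for C1-C6 at the transition state and a bond order of 0.23 for O9-C7. C1-C6 has made 36% of its change in bond order, and O9-C7 has made 23% of its change in bond order. The two forming bonds have made 29% of their change in bond order on average. The two bonds of the drawn double-bond pair stand with a bond order of 1.31 for C1-O4 and a bond order of 1.41 for C6-C7. As for the position of the saddle point on the path, the blind forecast that the transition state would be early holds: the saddle point is early.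

Between the partners, partner B has given up 0.08 e of charge at the transition state, and partner A has taken up 0.08 e of charge at the transition state.

The energies come next, and energies are given in electronic energy at ωB97M-V/def2-TZVP//B3LYP-D3(BJ)/def2-SVP in the gas phase, unless something else is named, and a barrier is counted from the separated molecules. Bringing the partners to this geometry has a price: the electronic distortion energy of partner A at B3LYP-D3(BJ)/def2-SVP in the gas phase, 7.7 kcal/mol, is larger than that of partner B, 6.0 kcal/mol. Against that price stands an electronic interaction energy of -18.4 kcal/mol between the two distorted partners at the transition state at B3LYP-D3(BJ)/def2-SVP in the gas phase. For the step as a whole the calculation arrives at a reaction energy in electronic energy between the separate, relaxed molecules of the two sides at ωB97M-V/def2-TZVP//B3LYP-D3(BJ)/def2-SVP in the gas phase that comes to -61.0 kcal/mol. The climb to the transition state comes out as a barrier in electronic energy above the complex of the two partners at ωB97M-V/def2-TZVP//B3LYP-D3(BJ)/def2-SVP in the gas phase that comes to 7.3 kcal/mol. Seen from the second starting point, the same transition state stands with a barrier in electronic energy above the separated molecules at ωB97M-V/def2-TZVP//B3LYP-D3(BJ)/def2-SVP in the gas phase that comes to 0.3 kcal/mol. The blind forecast of 7.0 kcal/mol for the barrier in electronic energy above the separated molecules at ωB97M-V/def2-TZVP//B3LYP-D3(BJ)/def2-SVP in the gas phase came out 6.7 kcal/mol too high.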